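Two methylene ends and a thiocarbonyl group are the reacting sites in `C1C[C:1](=[CH2:4])[C:9]1=[CH2:6].C[CH:7]=[S:8]>>C[C@@H:7]1[CH2:6][C:9]2=[C:1](CC2)[CH2:4][S:8]1`. The step drawn here, read from left to right, is a hetero-Diels-Alder reaction of a diene with a thiocarbonyl compound. The diene `[CH2:6]=[C:9]1CC[C:1]1=[CH2:4]` is a four-membered carbocycle in which the adjacent ring carbons C1 and C9 each carry an exocyclic methylene end, C4 on C1 and C6 on C9. In the thiocarbonyl compound `C[CH:7]=[S:8]`, C7 bears a methyl group and a hydrogen and is doubly bonded to S8, which carries no substituent. C6-C7 forms between one methylene end and the thiocarbonyl carbon, and C4-S8 forms between the other methylene end and sulfur. C7-S8 drops to a single bond, C1-C4 and C6-C9 each drop to a single bond, and C9-C1 rises to a double bond. The product `C[C@@H:7]1[CH2:6][C:9]2=[C:1](CC2)[CH2:4][S:8]1` contains a new six-membered ring with one sulfur atom, fused to the four-membered ring, and C7 is now a stereocentre bearing the methyl group and one hydrogen. Measured from the separated molecules, the two barriers share one level, B3LYP-D3(BJ)/def2-SVP, which also gave geometries and harmonic frequencies; each gas counts as ideal, 1 atm, 298.15 K; in this class two molecules meet at the saddle point. To reach a free energy of activation the electronic barrier is corrected for zero-point energy, for thermal enthalpy and, through minus the temperature times its change, for entropy. In free energy the barrier of this step reads 18.0 kcal/mol, in electronic energy 3.4 kcal/mol: they differ by the correction, +14.6 kcal/mol. Two molecules become one unit at the saddle point, so free motion turns into vibration: the entropy term alone comes to +13.4 kcal/mol. Counted over 148 of the class's steps, the correction has a median of +14.7 kcal/mol; the middle four fifths reach from +13.8 kcal/mol to +15.8 kcal/mol; the step told here lies inside that range. On a further step of the class add 14.7 kcal/mol to the electronic barrier and keep a margin of 1.1 kcal/mol: that held in at least four of five counted steps. For this step the sum is 18.1 kcal/mol, the computed barrier 18.0 kcal/mol: a gap of 0.1 kcal/mol, inside the margin.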